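I have this nitrile oxide and this alkyne in front of me: how do I read the step from the structures, and how far does its barrier depend on the kind of calculation?

Let us take it slowly, beginning with the groups that sit on or next to the reacting atoms in `CC(=O)[C:6]#[N+:5][O-:4].Fc1ccc([C:7]#[CH:2])cc1>>CC(=O)[c:6]1[n:5][o:4][c:7](-c2ccc(F)cc2)[cH:2]1`.

The step drawn here, read from left to right, is a 1,3-dipolar cycloaddition of a nitrile oxide to an alkyne.

In the left-hand molecule, `CC(=O)[C:6]#[N+:5][O-:4]`, an acetyl group stands on C6: its carbonyl carbon is bonded directly to C6, and a methyl group completes it. C6 has a triple bond to N5, which carries a formal positive charge. N5 in turn bears O4, a terminal atom with a formal negative charge.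

The partner, `Fc1ccc([C:7]#[CH:2])cc1`, is a terminal alkyne, with C7 and C2 joined by a triple bond. C7 carries a benzene ring with a fluorine para to the alkyne, and C2 carries one hydrogen.

Now pair up the ends. Two bonds form, both between the molecules: C6-C2 forms, and O4-C7 forms. C6 meets the hydrogen-bearing end of the alkyne, and O4 meets the end that bears the benzene ring. C6-N5 drops from its drawn triple bond to a double bond, and C2-C7 drops to a double bond in the same way. O4 stays attached to N5, with a single line between them on both sides of the arrow.

What is new in `CC(=O)[c:6]1[n:5][o:4][c:7](-c2ccc(F)cc2)[cH:2]1` is a five-membered ring of O4, N5, C6, C2 and C7, with no formal charges, bearing the acetyl group on C6, the fluorinated benzene ring on C7 and the hydrogen on C2.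

Gas phase, electronic energies, barriers from the separated molecules; the geometries come from B3LYP-D3(BJ)/def2-SVP.

At M06-2X/def2-TZVP this step's barrier is 12.0 kcal/mol, at ωB97M-V/def2-TZVP 10.9 kcal/mol: a move by -1.1 kcal/mol.

Eight of ten of the 111 steps of its class computed alike show a move between -3.8 kcal/mol and -1.5 kcal/mol, with a median of -2.9 kcal/mol: this step lies over the upper end of that span.

In eight of ten or more of these steps the class's median, added to the barrier at M06-2X/def2-TZVP, gave the barrier at ωB97M-V/def2-TZVP to within 1.4 kcal/mol: on a next step of the class computed alike allow for that much.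

On this step itself 12.0 kcal/mol with the median added gives 9.1 kcal/mol, 1.8 kcal/mol from the 10.9 kcal/mol at ωB97M-V/def2-TZVP: outside that allowance; taken as it is, the barrier at M06-2X/def2-TZVP misses that at ωB97M-V/def2-TZVP by 1.1 kcal/mol; this step is one of the 111 steps counted.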